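Look first at what the drawings tell you. The hydrogen member starts from `C[C:1](/[N:2]=[CH:8]/N)=[CH2:7]`, the hydroxy member from `C[C:1](/[N:2]=[C:8](/N)O)=[CH2:7]`. In both, C1 bears a methyl group and is joined to the methylene carbon C7 and to N2. In both, C8 is joined to N2 and bears an amino group. Where is the one change? It sits on C8 itself, the atom that receives the new bond: a hydrogen there in one case, a hydroxy group in the other. The bond C8-C7 forms, and a ring of four atoms results, `CC1=NC(N)C1` and `CC1=NC(N)(O)C1`.

What would you say from the structures alone? The forecaster reasoned that the amino group feeds its lone pair into the double bond at C8 and steadies the open chain. It reasoned that a hydroxy group adds a second donor of this kind, so that the open form would have extra delocalisation to give up when C8 becomes tetrahedral. The forecaster argued that added electron density at C8 should make the closing bond from the methylene end unfavourable. A carbon with four substituents in a small ring was also expected to be the more difficult one to build. The forecaster expected the hydrogen member to close more easily, with a gap of a few units of energy.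

Before any energy you need the convention: the level is ωB97M-V/def2-TZVP//B3LYP-D3(BJ)/def2-SVP in the gas phase and the energies are given in electronic energy, unless something else is named; a barrier is counted from the minimum at the reactant end of the path. On the question of which member: the blind forecast that the hydrogen member would have the lower barrier holds: the barrier in electronic energy above the minimum at the reactant end of the path at ωB97M-V/def2-TZVP//B3LYP-D3(BJ)/def2-SVP in the gas phase for the hydroxy member, 47.2 kcal/mol, is higher than that for the hydrogen member, 36.2 kcal/mol. And the size of the separation? The blind forecast of 4.0 kcal/mol for the gap by which the hydrogen member would lie below the other, both barriers taken in electronic energy above the minimum at the reactant end of the path at ωB97M-V/def2-TZVP//B3LYP-D3(BJ)/def2-SVP in the gas phase, came out 7.0 kcal/mol too small. Stated from one member to the other, the barrier in electronic energy above the minimum at the reactant end of the path at ωB97M-V/def2-TZVP//B3LYP-D3(BJ)/def2-SVP in the gas phase of the hydroxy member lies 11.0 kcal/mol above that of the hydrogen member.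

Now turn to the saddle points, where the reacting atoms form a ring of four atoms. A word on the measure: bond orders are Wiberg bond orders in the IAO basis, at B3LYP-D3(BJ)/def2-SVP. The bond to ask about is the one at the changed carbon. How far has it come? In the calculation C8-C7 stands at 54% of its change in bond order at the transition state of the hydrogen member, and C8-C7 stands at 49% of its change in bond order at the transition state of the hydroxy member. As for the place on the path, the transition state is central in both members.

Where does the step end? The reaction energy in electronic energy between the minima at the two ends of the path at ωB97M-V/def2-TZVP//B3LYP-D3(BJ)/def2-SVP in the gas phase for the hydroxy member, 17.2 kcal/mol, is higher than that for the hydrogen member, 13.7 kcal/mol.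

Finally, look at the geometry's own level. There the hydrogen member has a barrier of 38.0 kcal/mol in electronic energy above the minimum at the reactant end of the path at B3LYP-D3(BJ)/def2-SVP in the gas phase for the hydrogen member. The hydroxy member has a barrier of 48.7 kcal/mol in electronic energy above the minimum at the reactant end of the path at B3LYP-D3(BJ)/def2-SVP in the gas phase for the hydroxy member.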